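`C/[C:8](CC#N)=[S+:2]\[O-:4].FC(F)(F)[C:5]#[C:3]C(F)(F)F>>C[C@@:8]1(CC#N)[S:2][O:4][C:3](C(F)(F)F)=[C:5]1C(F)(F)F`

`CC/[C:8](C)=[S+:2]/[O-:4].FC(F)(F)[C:5]#[C:3]C(F)(F)F>>CC[C@@:8]1(C)[S:2][O:4][C:3](C(F)(F)F)=[C:5]1C(F)(F)F`

Taken from left to right as drawn, each of the two reactions is a 1,3-dipolar cycloaddition of a sulfine (a thiocarbonyl oxide) to an alkyne.

The alkyne is the same in both reactions: a triple bond, C5-C3, with a trifluoromethyl group on each end. The sulfine core is the same too: C8 is doubly bonded to S2, S2 carries a positive formal charge, and O4, bonded to S2, carries a negative one. C8 also bears a methyl group in both. So each left-hand side holds two separate molecules, a sulfine and the alkyne. Each right-hand side holds one neutral molecule, a five-membered ring running C8, S2, O4, C3, C5 and back to C8.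

Two bonds form: C8-C5 and O4-C3. C8-S2 drops to a single bond, and C5-C3, a triple bond on the left, is a ring double bond on the right. No bond is lost outright as drawn, and the two formal charges are gone.

The one change from member to member is the second group on C8: a cyanomethyl group in the cyanomethyl member, an ethyl group in the ethyl member. Each stands directly on C8, an atom whose bonds change. On the left it is on the sulfine carbon, and on the right it is on the ring carbon bonded to S2 and C5. Each group is joined to C8 through a methylene carbon, and that carbon carries the cyano group in the cyanomethyl member and a methyl group in the ethyl member. The cyano or methyl end stands one atom off C8, outside the ring.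

In the solvent model no structure is relaxed again: reactants and products stand as optimised in the gas phase; reaction energies are ranked with their signs, the more negative being the lower, and not ranked at 1.0 kcal/mol or less apart; the level B3LYP-D3(BJ)/def2-SVP and electronic energy are common to the four reaction energies; right-hand side less left-hand side, taken between the separate, relaxed molecules of the two sides: that is either member's reaction energy.

In the gas phase the cyanomethyl member shows a reaction energy of -66.9 kcal/mol, the ethyl member one of -67.6 kcal/mol, 0.7 kcal/mol from each other: no lower member is named.

For the reaction energy in a conductor-like polarizable continuum model of acetonitrile the calculation returns -65.1 kcal/mol for the cyanomethyl member and -63.9 kcal/mol for the ethyl member; the cyanomethyl member's reaction energy is the lower of the two, by 1.2 kcal/mol.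

Subtracting the cyanomethyl member's reaction energy from the ethyl member's gives the energy of a formal exchange: the ethyl member's reaction forwards, the cyanomethyl member's backwards.

On going from the gas phase to the conductor-like model of acetonitrile the reaction energy of the cyanomethyl member shifts by +1.8 kcal/mol, the one of the ethyl member by +3.7 kcal/mol; the difference between the two changes by 1.9 kcal/mol, from -0.7 kcal/mol to +1.2 kcal/mol.

For 566 counted pairs from 461 reactions of the class, this change of medium shifts a reaction energy by 4.7 kcal/mol and the difference within a pair by 0.5 kcal/mol, median sizes; in eight pairs out of ten the difference changes by at most 1.0 kcal/mol; ranking is possible in the gas phase for 435 pairs: in the conductor-like model of acetonitrile the ranking comes out the same in 411, opposite in 1, too close to call in 23; the pairs counted for the class include this pair.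

Given a further pair from this class, estimate the difference in the conductor-like model of acetonitrile by the one in the gas phase; eight times out of ten the two lie within 1.0 kcal/mol; the lower member stays the lower in 411 of 435 pairs that can be ranked; for a single reaction energy the median shift is 4.7 kcal/mol: at least twice a difference's 0.5 kcal/mol; the counts compare one setting with the other and give no verdict on the continuum model.

This pair's own difference changes by 1.9 kcal/mol between the two settings, outside the rule's 1.0 kcal/mol; the call is too close in the gas phase; in the conductor-like model of acetonitrile the lower reaction energy belongs to the cyanomethyl member.

How often such an estimate holds was counted on some computed cases of the class; for further cases it may hold less often.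

The def2-SVP basis is too small for the bonds of oxidised sulfur. B3LYP-D3(BJ)/def2-SVP puts the gas-phase reaction energies too low: on the same geometries ωB97M-V/def2-TZVP gives -55.6 kcal/mol for the cyanomethyl member and -55.9 kcal/mol for the ethyl member.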